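Notes to self. Bonds to break in `N#C[C:2]1=[C:9](C#N)[C@@:8]2(c3ncco3)[CH:10]=[CH:6][C@@H:1]1[CH2:11][CH2:5]2>>N#C[c:2]1[c:9](C#N)[c:8](-c2ncco2)[cH:10][cH:6][cH:1]1.[CH2:11]=[CH2:5]`: C8-C5 and C1-C11.

The step drawn here, read from left to right, is a retro-Diels-Alder loss of an alkene from a bicyclooctadiene to an arene.

No new bond joins atoms that start apart. The reactant is a bicycle with C8 and C1 as its bridgeheads. Three bridges join them: C9 and C2, C10 and C6, C5 and C11. C9 and C2 each carry a cyano group and share a double bond; C10 and C6 each carry a hydrogen and share the other double bond; C11 and C5 are methylene carbons joined by a single bond. C8 has no hydrogen: beyond its three ring bonds it carries an oxazole ring, attached through the carbon between that ring's oxygen and nitrogen. C1 carries one hydrogen. The broken bonds sit one at each bridgehead. The two methylene carbons leave as ethene, where C11-C5 rises to a double bond. What remains is a ring of six carbons, C8, C9, C2, C1, C6, C10, drawn as a benzene ring in the product. There C8-C9, C8-C10, C2-C1 and C1-C6, single bonds in the reactant, are aromatic bonds, as are C9-C2 and C6-C10, the two former double bonds.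

The level is B3LYP-D3(BJ)/def2-SVP throughout, and the kind of energy is electronic; as its zero a barrier has the reactant at its lowest located minimum; every structure stays as optimised in the gas phase; a solvent model changes the energy alone. The barrier of this step is 27.5 kcal/mol in the gas phase, 26.3 kcal/mol in a conductor-like polarizable continuum model of acetonitrile: a change of -1.2 kcal/mol. With 158 steps of this class counted, the shift of the barrier has -0.7 kcal/mol as its median and -1.2 kcal/mol to -0.1 kcal/mol as the span of eight in ten; this step, itself counted, lies at the lower edge of that span. If a further step of this class is in question, its barrier in the gas phase less 0.7 kcal/mol stands for the one in the conductor-like model of acetonitrile, the margin being 0.6 kcal/mol (so far does the span reach from its median); no error of a continuum model is in that margin, only the spread of the shift; more than half of the median shift is margin here (0.6 kcal/mol of 0.7 kcal/mol): the direction carries to a further step, the size much less so. Carried out on this step, the rule gives 27.5 kcal/mol less 0.7 kcal/mol, that is 26.8 kcal/mol, and the calculation in the conductor-like model of acetonitrile has 26.3 kcal/mol, so that 0.5 kcal/mol lies between the two, inside the margin; with nothing taken off the gap would be 1.2 kcal/mol. This step's gas-phase barrier is better taken from ωB97M-V/def2-TZVP, which on the same geometries gives 35.1 kcal/mol.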